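Notes to self, starting at the reactant end, where the two partners are still separate molecules. One is `[CH:7]#[N+:4][O-:6]`: C7 carries a hydrogen and is triply bonded to N4, N4 has the formal positive charge, O6 the negative one. The other is `COC[CH:5]=[CH2:8]`: an alkene whose C8 is a terminal methylene end, while C5 carries the methoxymethyl group. The product is `COC[C@H:5]1[O:6][N:4]=[CH:7][CH2:8]1`, a ring of five atoms as drawn, running C5, O6, N4, C7, C8.

Reading the drawings against each other gives the bookkeeping. C7-C8 forms. O6-C5 forms. C7-N4 drops to a double bond, and C8-C5 drops to a single bond. The methoxymethyl group is unchanged and ends up on the ring carbon next to oxygen. At the transition state the reacting atoms form a ring of five atoms, so every change sits inside that one ring.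

Questions to carry along the path. Is there one stage or are there several? Where on the path does the transition state lie? How high is it? What do the two new bonds look like at each stop?

Two conventions, so that I can read these notes again later: by bond order is meant the Wiberg bond order in the IAO basis. For the energies, unless something else is named, an energy here is an electronic energy at B3LYP-D3(BJ)/def2-SVP in the gas phase, and a barrier is counted from the complex of the two partners.

On the number of stages, the path has a single stage.

Now the walk. The thing to look at near the start of the stretch is how distant C7 is from C8 and O6 from C5, and what the energy is there. 1% into the stretch of the path in which the bonds change, the electronic energy at B3LYP-D3(BJ)/def2-SVP in the gas phase stands at 7.1 kcal/mol above the complex of the two partners; C7-C8 is 2.61 Å long (bond order 0.06), O6-C5 is 2.62 Å long (0.05).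

Next, the location of the top. In the calculation, the transition state comes at 30% of the stretch of the path in which the bonds change. As for its character, judged by how far the bond changes have come, the transition state is early. The height computed there is a barrier of 12.8 kcal/mol in electronic energy above the complex of the two partners at B3LYP-D3(BJ)/def2-SVP in the gas phase. Single points on the same geometries give a barrier of 16.1 kcal/mol in electronic energy above the complex of the two partners at ωB97M-V/def2-TZVP//B3LYP-D3(BJ)/def2-SVP in the gas phase.

Beyond the top, the thing to watch is again the pair of new bonds, each with its own marker on the path. For the carbon-carbon bond, C7-C8 reaches half of its change at 42% of the stretch of the path in which the bonds change. For the carbon-oxygen bond, O6-C5 reaches half of its change at 55% of that stretch.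

A stop lying between those two markers is worth noting down, with both lengths and both bond orders side by side. 48% into the stretch of the path in which the bonds change, the electronic energy at B3LYP-D3(BJ)/def2-SVP in the gas phase stands at 7.7 kcal/mol above the complex of the two partners; C7-C8 is 1.94 Å long (bond order 0.61), O6-C5 is 2.25 Å long (0.39).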